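Look at the reaction as drawn, and at the groups on its reacting atoms: `C[C:6]([O:5][CH2:8][C:1](c1cccc(Cl)c1)=[CH2:9])=[S:3]>>C[C:6](=[O:5])[S:3][CH2:9][C:1](c1cccc(Cl)c1)=[CH2:8]`.

The step drawn here, read from left to right, is a [3,3] rearrangement of an O-allylic thiono compound to the S-allylic thiolo compound, drawn as one step.

What sits at the reacting atoms? In the reactant, C6 carries a methyl group, a double bond to S3 and a single bond to O5. O5 is bonded to the methylene carbon C8, and C8 to C1. C1 bears a chlorophenyl group, with the chlorine meta to C1, and is double-bonded to the methylene end C9.

Which bonds change, and between which atoms? S3-C9 forms, and O5-C8 breaks. C6-O5 rises to a double bond, while S3-C6 drops to a single bond. C8-C1 rises to a double bond, and C1-C9 drops to a single bond. What do you have in the product? C8 is now the methylene end, and C9 is the carbon on sulfur. And the saddle point? There, the six reacting atoms form a ring in a chair shape.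

Every barrier here is an electronic energy at B3LYP-D3(BJ)/def2-SVP; each barrier stands above the reactant at its lowest located minimum; no structure was relaxed in a solvent model: each such model acts on the gas-phase geometries as they are. This step's barrier is 29.1 kcal/mol in the gas phase and 26.3 kcal/mol in a conductor-like polarizable continuum model of acetonitrile: a change of -2.8 kcal/mol. With 367 steps of this class counted, the median of the shifts is -1.6 kcal/mol, and -2.5 kcal/mol to -0.5 kcal/mol is the span of eight in ten; this step is one of the counted; it lies below that span. If a further step of this class is in question, the barrier in the conductor-like model of acetonitrile is estimated as the one in the gas phase less 1.6 kcal/mol, plus or minus 1.1 kcal/mol, the span's greatest distance from the median; what the margin covers is the shift's spread among the counted steps, not a model's error; with 1.1 kcal/mol of margin on 1.6 kcal/mol, eight cases of ten share the sign of the shift, while its size runs from -2.5 kcal/mol to -0.5 kcal/mol. Taking this step as the case, 29.1 kcal/mol less 1.6 kcal/mol is 27.5 kcal/mol; computed in the conductor-like model of acetonitrile, the barrier is 26.3 kcal/mol, a distance of 1.2 kcal/mol, outside the margin; the barrier in the gas phase, left as it is, lies 2.8 kcal/mol from the value computed in the conductor-like model of acetonitrile.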